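Student: How high is the barrier when `C[c:6]1[cH:9]o[n:1](C)[c:4]1=[O:2]` contracts to `CC(=C=O)[C@H]1ON1C`, and what does the transition state look like?

Tutor: Let us begin with what a forecaster thought on seeing only the two structures. The forecaster pictured the step as a shift of nitrogen from one ring carbon to another. The forecaster reasoned that the starting ring would profit from delocalisation of the nitrogen into the carbonyl group. It reasoned that the product would pay for a three-membered ring with a weak nitrogen-oxygen bond and for a cumulated ketene. The forecaster concluded that the transition state should look like the product. The new bond to nitrogen was expected to be rather closely made by then, and the old bond was expected to be stretched beyond its normal length. The forecaster assumed that the barrier would stand only a little above the cost of the reaction itself.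

Now read the drawn structures yourself. In the five-membered ring, N1 carries a methyl group and is joined to the ring oxygen and to the carbonyl carbon C4. In the product N1-C9 forms and N1-C4 breaks. This leaves N1, the ring oxygen and C9 in a three-membered ring, while C6, C4 and O2 make up the ketene. The reacting atoms N1, C4, C6 and C9 form a ring of four atoms at the transition state, and the path runs in one stage.

Take the geometry next. For the new bond the calculation gives N1-C9 measuring 1.68 Å at the transition state, against N1-C9 measuring 1.42 Å at the product end of the path. On this length, the blind forecast of 1.70 Å for N1-C9 at the transition state is 0.02 Å longer than the calculated value and counts as a hit. For the old bond the calculation gives N1-C4 measuring 1.39 Å at the reactant end of the path and N1-C4 measuring 1.64 Å at the transition state. On this length, the forecast of 1.95 Å for N1-C4 is 0.31 Å longer than the calculated value.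

The next question is how far the bonding has changed at the saddle point. A convention is needed here: charges are IAO charges and bond orders are Wiberg bond orders in the IAO basis, at B3LYP-D3(BJ)/def2-SVP. By the calculation, N1-C9 stands at 52% of its change in bond order at the transition state, and N1-C4 stands at 39% of its change in bond order. For the pair, the two forming and breaking bonds have made 45% of their change in bond order on average. On the position of the saddle point, the blind forecast that the transition state would be late does not hold: this is a central transition state.

The motion across the top comes with a single imaginary frequency of 638i cm-1. Within that mode, of the stretching of the two forming and breaking bonds in the imaginary mode, N1-C9 makes up 86%.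

That leaves the energies, and these need a convention as well: what follows is electronic energy at ωB97M-V/def2-TZVP on geometries from B3LYP-D3(BJ)/def2-SVP in the gas phase wherever nothing else is named, with each barrier counted from the minimum at the reactant end of the path. The calculation gives a 44.3 kcal/mol reaction energy in electronic energy between the minima at the two ends of the path at ωB97M-V/def2-TZVP//B3LYP-D3(BJ)/def2-SVP in the gas phase. For the climb itself it gives an 84.2 kcal/mol barrier in electronic energy above the minimum at the reactant end of the path at ωB97M-V/def2-TZVP//B3LYP-D3(BJ)/def2-SVP in the gas phase. On the barrier, the blind forecast of 58.0 kcal/mol for the barrier in electronic energy above the minimum at the reactant end of the path at ωB97M-V/def2-TZVP//B3LYP-D3(BJ)/def2-SVP in the gas phase lies 26.2 kcal/mol under the calculated value.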